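The first thought on seeing `N#Cc1cccc([C@@H]2C[C@@H:8]3[C:2](=O)[O:1][C@H:4]2[CH:9]=[CH:7]3)c1>>O=[C:2]=[O:1].N#Cc1cccc([C@@H]2C[CH:8]=[CH:7][CH:9]=[CH:4]2)c1` goes to the bridge. A lactone spans the six-membered carbocycle: C2 carries the carbonyl oxygen and is bonded to C8 on one side and to O1 on the other, and O1 is bonded to C4. The forecaster reasoned that this bridged lactone would be an adduct of a pyrone-like diene, and that it would expel carbon dioxide and unmask a cyclohexadiene.

The step drawn here, read from left to right, is a retro-Diels-Alder loss of carbon dioxide from the bicyclic adduct of a 2-pyrone and an alkene.

What can be read off the two sides with certainty? As drawn, C8-C2 and C4-O1 break and carbon dioxide leaves. In the reactant, the one carbon-carbon double bond of the six-membered ring joins C7 and C9. In the product, C8-C7 and C9-C4 are drawn double and C7-C9 is drawn single, while O1-C2 has gone from single to double in the carbon dioxide. The aryl ring with its cyano group stands on the saturated ring carbon next to C4, and that carbon is joined through a methylene group to C8.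

Everything beyond the drawing has to be argued. Do the two bonds part in one event? The forecaster reasoned that they would break in concert. How high should the climb be? The forecaster judged that the barrier should be of the kind found for a concerted retro-cycloaddition with asynchronous character. Could the aryl group shift that estimate? The forecaster expected it to exert only a weak inductive influence, since it would not be conjugated with the breaking bonds.

Could the two bonds part unevenly? The forecaster argued that C4-O1 should be the weaker and more polarized bond, and that it should be the more advanced at the transition state. It expected C8-C2 to lag because that bond should be the stronger. Both bonds should still be stretched at the saddle point. The forecaster concluded that the transition state should be central.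

Each of these claims now needs a number behind it, and a barrier needs a convention before it can be quoted. Barriers are counted from the minimum at the reactant end of the path; unless something else is named they are given in free energy (low modes after Grimme, 1 atm), in the gas phase, at B3LYP-D3(BJ)/def2-TZVP//B3LYP-D3(BJ)/def2-SVP.

The height of the climb comes first. The calculation arrives at a barrier in free energy (low modes after Grimme, 1 atm) above the minimum at the reactant end of the path at B3LYP-D3(BJ)/def2-TZVP//B3LYP-D3(BJ)/def2-SVP in the gas phase that comes to 27.7 kcal/mol. The blind forecast of 27.0 kcal/mol for the barrier in free energy (low modes after Grimme, 1 atm) above the minimum at the reactant end of the path at B3LYP-D3(BJ)/def2-TZVP//B3LYP-D3(BJ)/def2-SVP in the gas phase lies 0.7 kcal/mol under the calculated value and counts as a hit.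

And the overall balance of the step? Next comes a reaction energy of -19.1 kcal/mol in free energy (low modes after Grimme, 1 atm) between the minima at the two ends of the path at B3LYP-D3(BJ)/def2-TZVP//B3LYP-D3(BJ)/def2-SVP in the gas phase.

What does the bridge look like at the saddle point? Take the carbon-carbon side. The reactant has C8-C2 measuring 1.53 Å at the reactant end of the path, and the optimised saddle point has C8-C2 measuring 1.77 Å at the transition state. The forecast of 2.10 Å for C8-C2 is 0.33 Å longer than the calculated value.

Now the carbon-oxygen side of the bridge. Here the reactant has C4-O1 measuring 1.45 Å at the reactant end of the path, and the saddle point has C4-O1 measuring 2.23 Å at the transition state. The forecast of 2.20 Å for C4-O1 is 0.03 Å shorter than the calculated value and counts as a hit.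

A length is one measure; how much of each bond remains is another. Charges are IAO charges and bond orders are Wiberg bond orders in the IAO basis, at B3LYP-D3(BJ)/def2-SVP. The bond order of C4-O1 at the transition state, 0.25, is smaller than that of C8-C2, 0.60. What of the bonds in the ring that stays behind? The saddle point has C8-C7 with a bond order of 1.26 at the transition state, C9-C4 with a bond order of 1.45 and C7-C9 with a bond order of 1.44. In the departing fragment stands O1-C2 with a bond order of 1.49.

How far has each breaking bond come on its own scale? C8-C2 stands at 36% of its change in bond order, and C4-O1 stands at 72% of its change in bond order. Which of the two moves along the path first? Along the path C4-O1 changes before C8-C2. Does anything interrupt the path between the two ends? The path has a single stage.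

Where, then, does the saddle point stand between reactant and products? On average the two breaking bonds stand at 54% of their change in bond order at the transition state. The blind forecast that the transition state would be central holds: the transition state is central. For steps of this kind the more reliable ωB97M-V/def2-TZVP puts the barrier about 9 kcal/mol higher than B3LYP-D3(BJ)/def2-TZVP does. For steps of this kind ωB97M-V/def2-TZVP puts the reaction energy about 8 kcal/mol higher than B3LYP-D3(BJ)/def2-TZVP does, which would make it about -11 kcal/mol in free energy for this step.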